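Look at the drawing first: `Br/[CH:3]=[CH:2]/[CH:9]=[CH2:6].Fc1ccc([CH:8]=[O:5])cc1>>Fc1ccc([C@H:8]2[C@@H:3](Br)[CH:2]=[CH:9][CH2:6][O:5]2)cc1`. On the diene, bromine sits on C3 at one end, and C6 at the other end is a bare methylene. On the aldehyde, C8 carries the fluorophenyl ring and is double-bonded to O5. As drawn, from left to right, this step is a hetero-Diels-Alder reaction of a diene with a heterodienophile. Two bonds form, C3-C8 and C6-O5, and a ring of six atoms closes. C8-O5 drops to a single bond, C3-C2 and C9-C6 drop to single bonds, and C2-C9 rises to a double bond. In the product, the bromine on C3 and the aryl ring on C8 are neighbours.

What should this cost? The forecaster reasoned that the strong, polarised carbonyl pi bond would make a poor partner for a neutral diene with no catalyst. The forecaster expected the bromine on C3 to get in the way of the new bond and slightly dampen the diene. The aryl group on C8 would add to that burden in the endo arrangement. For the energy released, the forecaster reasoned that pi bonds would be traded for sigma bonds. It expected a clearly downhill step, though less so than an all-carbon version would be. The strong carbonyl pi bond and the load of bromine and aryl on adjacent ring carbons should hold the gain back.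

Now for the numbers: unless the sentence names something else, read every energy as electronic energy at ωB97M-V/def2-TZVP on geometries from B3LYP-D3(BJ)/def2-SVP in the gas phase and every barrier as measured from the separated molecules. The transition state on this path is endo, its reacting atoms forming a ring of six. The calculation gives a 25.4 kcal/mol barrier at ωB97M-V/def2-TZVP//B3LYP-D3(BJ)/def2-SVP in the gas phase, in electronic energy, above the separated molecules. The blind forecast of 33.0 kcal/mol for the barrier in electronic energy above the separated molecules at ωB97M-V/def2-TZVP//B3LYP-D3(BJ)/def2-SVP in the gas phase turned out 7.6 kcal/mol too high.

That is only the bare electronic figure, and the other kinds of energy come next. The first step along gives a 27.3 kcal/mol barrier at ωB97M-V/def2-TZVP//B3LYP-D3(BJ)/def2-SVP in the gas phase, in electronic energy with zero-point energy, above the separated molecules. Then comes a 26.4 kcal/mol barrier at ωB97M-V/def2-TZVP//B3LYP-D3(BJ)/def2-SVP in the gas phase, in enthalpy, above the separated molecules. The harmonic free energy brings us to a 40.8 kcal/mol barrier at ωB97M-V/def2-TZVP//B3LYP-D3(BJ)/def2-SVP in the gas phase, in free energy (harmonic, 1 atm), above the separated molecules.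

The treatment of low modes after Grimme gives each vibration an entropy between that of a harmonic oscillator and that of a free rotor, closer to the rotor the softer the vibration, and it leaves zero-point energy and enthalpy harmonic. With that treatment the count stands at a 41.7 kcal/mol barrier at ωB97M-V/def2-TZVP//B3LYP-D3(BJ)/def2-SVP in the gas phase, in free energy (low modes after Grimme, 1 atm), above the separated molecules. Changing the standard state gives a 38.9 kcal/mol barrier at ωB97M-V/def2-TZVP//B3LYP-D3(BJ)/def2-SVP in the gas phase, in free energy (harmonic, 1 M), above the separated molecules. The low-mode treatment on that same standard state gives a 39.8 kcal/mol barrier at ωB97M-V/def2-TZVP//B3LYP-D3(BJ)/def2-SVP in the gas phase, in free energy (low modes after Grimme, 1 M), above the separated molecules.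

So far every count has started from the separated molecules. There is another place to start the count. The calculation finds a 29.2 kcal/mol barrier at ωB97M-V/def2-TZVP//B3LYP-D3(BJ)/def2-SVP in the gas phase, in electronic energy, above the complex of the two partners. Counted from the complex of the two partners the barrier in electronic energy at B3LYP-D3(BJ)/def2-SVP in the gas phase is 5.2 kcal/mol higher than counted from the separated molecules. The depth of the complex is no sharp number here: in a double-zeta basis close partners borrow each other's basis functions, and that lowers both the complex and the transition state by a few kcal/mol against the separated molecules. In free energy, the same complex gives a 34.2 kcal/mol barrier at ωB97M-V/def2-TZVP//B3LYP-D3(BJ)/def2-SVP in the gas phase, in free energy (harmonic, 1 atm), above the complex of the two partners.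

Last comes where the step leads. The path ends with a reaction energy of -18.0 kcal/mol at ωB97M-V/def2-TZVP//B3LYP-D3(BJ)/def2-SVP in the gas phase, in electronic energy, between the minima at the two ends of the path. The geometry method shows a reaction energy of -14.7 kcal/mol at B3LYP-D3(BJ)/def2-SVP in the gas phase, in electronic energy, between the minima at the two ends of the path. The two sides show a reaction energy of -24.3 kcal/mol at ωB97M-V/def2-TZVP//B3LYP-D3(BJ)/def2-SVP in the gas phase, in electronic energy, between the separate, relaxed molecules of the two sides. The blind forecast of -17.0 kcal/mol for the reaction energy in electronic energy between the separate, relaxed molecules of the two sides at ωB97M-V/def2-TZVP//B3LYP-D3(BJ)/def2-SVP in the gas phase turned out 7.3 kcal/mol too high.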